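`C[C@@H:5]1[CH:3]=[C:6](c2ccco2)[CH2:4][C:2]1=[O:1]`

As drawn, a methyl group and one hydrogen sit on C5, one hydrogen sits on C3, a furan ring sits on C6, two hydrogens sit on C4, and the carbonyl oxygen O1 sits on C2. The step reads `C[C@@H:5]1[CH:3]=[C:6](c2ccco2)[CH2:4][C:2]1=[O:1]>>C/[CH:5]=[CH:3]\[C:6](c1ccco1)=[CH2:4].[C-:2]#[O+:1]`. The step drawn here, read from left to right, is a cheletropic loss of carbon monoxide from a cyclic ketone to a diene.

The reactant is a cyclopentenone. C2, C5, C3, C6 and C4 make up a ring of five carbons, and the ketone carbon C2 has C5 and C4 as its two ring neighbours. The ring double bond lies between C3 and C6, so C5 stands between that double bond and the carbonyl on one side, and C4 stands between them on the other. C5 is the one stereocentre drawn. The furan ring is joined to C6 through the carbon next to its oxygen, and none of its bonds is among those that change; the same is true of the methyl group on C5.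

Two bonds break: C5-C2 and C4-C2. These are the two ring bonds of the ketone carbon, and C2 and O1 depart as carbon monoxide. C2-O1 is drawn double in the ketone and triple in carbon monoxide, with a formal negative charge on C2 and a formal positive charge on O1. In the same step, C5-C3 rises to a double bond, C6-C4 rises to a double bond, and C3-C6 drops to a single bond. The product is an open chain of C5, C3, C6 and C4: C4 is now a terminal methylene, C6 still bears the furan ring, and C5 is no longer a stereocentre. Its new double bond is drawn cis, with the methyl group and C6 on the same side.

Counted from the reactant at its lowest located minimum; in this class one molecule passes through the saddle point; all at B3LYP-D3(BJ)/def2-SVP, geometries and harmonic frequencies too, as an ideal gas at 298.15 K and 1 atm. From electronic to Gibbs free energy a barrier adds three changes: zero-point energy, thermal enthalpy, and entropy times minus the temperature. A correction of -3.0 kcal/mol leads from 57.4 kcal/mol in electronic energy to 54.4 kcal/mol in free energy. One molecule keeps its translation and nearly all its rotation: the entropy term alone comes to -0.8 kcal/mol. 383 reactions of the class are counted: their median correction is -3.0 kcal/mol, and four of five run from -3.6 kcal/mol to -2.4 kcal/mol; here it lies inside that range. For a further reaction of the class: its electronic barrier less 3.0 kcal/mol, margin 0.6 kcal/mol: enough in at least four of five counted reactions. Here: 57.4 kcal/mol less 3.0 kcal/mol leaves 54.4 kcal/mol, against 54.4 kcal/mol computed: 0.0 kcal/mol apart, inside the margin.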